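In `COC(=O)[C:4](C#N)=[N+:3]=[N-:1].NC(=O)[CH:8]=[CH2:6]>>COC(=O)[C@:4]1(C#N)[N:3]=[N:1][CH2:6][C@@H:8]1C(N)=O`, which bonds have to be made and broken: what becomes of C4-C8 and N1-C6, and what of C4-N3 and C8-C6?

The step drawn here, read from left to right, is a 1,3-dipolar cycloaddition of a diazo compound to an alkene.

What stands on each side? On the left are two molecules. The first, `COC(=O)[C:4](C#N)=[N+:3]=[N-:1]`, is methyl cyanodiazoacetate: its diazo carbon C4 is joined through N3 to the terminal nitrogen N1, with a formal plus charge on N3 and a formal minus charge on N1. The second, `[CH2:6]=[CH:8]C(N)=O`, is acrylamide, with its carbon-carbon double bond between C8 and the methylene end C6. On the right is one molecule, `COC(=O)[C@]1(C#N)N=NC[C@@H]1C(N)=O`, which contains a ring of five atoms.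

Which bonds are new, and which are gone? C4-C8 forms, joining the diazo carbon to one alkene carbon. N1-C6 forms, joining the terminal nitrogen to the other. C4-N3 drops to a single bond, and C8-C6 drops to a single bond. The formal charges on N3 and N1 are gone from the product side.

What sits at the reacting atoms? C4 bears the methyl ester group and the cyano group. C8 bears the primary amide group and one hydrogen, and C6 bears two hydrogens. On the product side, C4 and C8 are stereocentres, each drawn with a defined configuration.

For both reaction energies the reactant side's energy is taken off the product side's: a difference between the separate, relaxed molecules of the two sides; geometries, harmonic frequencies and energies are all computed at B3LYP-D3(BJ)/def2-SVP in the gas phase; the class is one in which two molecules become one. For this step the calculation gives a reaction energy of -23.9 kcal/mol in electronic energy and of -19.9 kcal/mol with zero-point energy: its correction is +4.0 kcal/mol. Every vibration keeps some energy even at absolute zero, its zero-point energy; where two molecules join, part of their translation and rotation turns into new vibrations, which add to the product side's zero-point energy. Leaving the class aside and counting all 22,029 computed steps in which two molecules become one, none larger than 28 non-hydrogen atoms, +4.5 kcal/mol is the median correction, and from +3.4 kcal/mol to +5.6 kcal/mol lie four in five; a step of an unknown class can go by this: add 4.5 kcal/mol to its electronic reaction energy, give or take 1.1 kcal/mol. That count is mostly of cycloadditions, though, and a whole class of any kind can lie outside its margin. Among 719 counted steps of this class the median correction is +4.9 kcal/mol; +4.1 kcal/mol to +5.6 kcal/mol holds four in five; the step told here stands under that range. With the class known, add 4.9 kcal/mol to a further step's electronic reaction energy to get the one with zero-point energy, with a margin of 0.8 kcal/mol, as far as that range reaches from the median; neither margin says how accurate a reaction energy is at this level: each measures the spread of the correction. The coarser rule, worked on this step, gives -19.4 kcal/mol where the calculation has -19.9 kcal/mol: 0.5 kcal/mol apart, inside the coarser rule's margin of 1.1 kcal/mol. By the class's rule the estimate is -23.9 kcal/mol plus 4.9 kcal/mol, or -19.0 kcal/mol: a gap of 0.9 kcal/mol to the computed -19.9 kcal/mol, outside that rule's margin of 0.8 kcal/mol; of the two the rule by the count of molecules lands nearer.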